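Look at what sits on the reacting atoms as drawn: `Clc1ccccc1[N:6]=[N+:5]=[N-:1].O=C(C(F)(F)F)[CH:2]=[CH2:8]>>O=C(C(F)(F)F)[C@@H:2]1[N:1]=[N:5][N:6](c2ccccc2Cl)[CH2:8]1`. You can read the roles straight off. C2 carries the trifluoroacetyl group, C8 is the methylene end of the double bond, N1 is the terminal azide nitrogen, and N6 carries the aryl ring. Which bonds must form? N6-C8 and N1-C2. C8-C2 drops to a single bond, and so does N6-N5. The product as drawn holds a five-membered ring.

Now the one change. The ketone stays, and the azide `[N-:1]=[N+:5]=[N:6]c1ccccc1Cl` of the 2-chlorophenyl member gives way to `N#Cc1cccc([N:6]=[N+:5]=[N-:1])c1` of the 3-cyanophenyl member. What differs? The group on N6, an atom that gains a bond. The chlorine stands on the ring carbon next to the one bearing N6, and the cyano group stands at the meta position of its ring.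

What would you expect from the structures alone? The forecaster reasoned that the azide would feed electrons into the ketone partner, and that anything draining the azide should raise the barrier. A cyano group at the meta position was expected to drain N6 and the whole azide unit. The forecaster thought that the chlorine would drain the azide less, and that its place beside N6 would carry only a slight cost. The forecaster concluded that the 2-chlorophenyl azide would have the lower barrier, and it guessed a figure for the gap.

Energies are given in electronic energy at ωB97M-V/def2-TZVP//B3LYP-D3(BJ)/def2-SVP in the gas phase and a barrier is counted from the separated molecules, unless something else is named. Take the two barriers: the blind forecast that the 2-chlorophenyl member would have the lower barrier holds: the barrier in electronic energy above the separated molecules at ωB97M-V/def2-TZVP//B3LYP-D3(BJ)/def2-SVP in the gas phase for the 3-cyanophenyl member, 15.1 kcal/mol, is higher than that for the 2-chlorophenyl member, 11.8 kcal/mol. The blind forecast of 1.2 kcal/mol for the gap by which the 2-chlorophenyl member would lie below the other, both barriers taken in electronic energy above the separated molecules at ωB97M-V/def2-TZVP//B3LYP-D3(BJ)/def2-SVP in the gas phase, came out 2.1 kcal/mol too small. Going from one member to the other, the barrier in electronic energy above the separated molecules at ωB97M-V/def2-TZVP//B3LYP-D3(BJ)/def2-SVP in the gas phase of the 2-chlorophenyl member lies 3.3 kcal/mol below that of the 3-cyanophenyl member.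

Now take each transition state in turn. By bond order is meant the Wiberg bond order in the IAO basis, at B3LYP-D3(BJ)/def2-SVP. You start with N6-C8, at the atom carrying the changed group, then N1-C2 at the terminal nitrogen. How far has each come, and how evenly? The two members are about the same in the mean share of their change in bond order that the two forming bonds have made, the share of its change in bond order that N6-C8 has made, the share of its change in bond order that N1-C2 has made and the synchronicity, all at the transition state. And where on the path does the saddle point sit? The transition state is early in both members.

Where does the step end? The reaction energy in electronic energy between the separate, relaxed molecules of the two sides at ωB97M-V/def2-TZVP//B3LYP-D3(BJ)/def2-SVP in the gas phase for the 3-cyanophenyl member, -27.1 kcal/mol, and that for the 2-chlorophenyl member, -28.0 kcal/mol, are about the same.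

What do the two barriers look like with the method behind the optimised structures? The barrier in electronic energy above the separated molecules at B3LYP-D3(BJ)/def2-SVP in the gas phase for the 2-chlorophenyl member, 7.2 kcal/mol, is lower than that for the 3-cyanophenyl member, 9.2 kcal/mol.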